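The forecaster could see the structures, the bonds that change, the level and the medium, and it could see no number of the calculation. The reaction as drawn is `Fc1ccc([N:7]=[N+:4]=[N-:8])cc1.[CH2:6]=[CH2:5]>>Fc1ccc([N:7]2[N:4]=[N:8][CH2:5][CH2:6]2)cc1`. The step drawn here, read from left to right, is a 1,3-dipolar cycloaddition of an azide to an alkene. Partner A is `[N-:8]=[N+:4]=[N:7]c1ccc(F)cc1`, which bears N4, N7 and N8, and partner B is `[CH2:6]=[CH2:5]`, which bears C5 and C6. In the drawing of partner A, N7 bears the fluorinated aryl ring, N4 stands in the middle of the azide with a formal positive charge, and N8 is the terminal nitrogen with a formal negative charge. Two bonds form, N7-C6 and N8-C5, and these close a five-membered ring of N7, N4, N8, C5 and C6. C6-C5 drops to a single bond, and so does N7-N4. In the product N4 is drawn double-bonded to N8, and N7 is bonded to the aryl ring, N4 and C6.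

Partner B carries no substituent. The forecaster reasoned that any unevenness between the two forming bonds would have to come from the azide alone. The forecaster mistook N8 for the more nucleophilic end, with the larger coefficient in the highest occupied orbital of the azide; that end is in fact the substituted nitrogen, N7. It reasoned that conjugation with the aryl ring would somewhat stabilize N7. The forecaster expected N8-C5 to be somewhat more advanced than N7-C6 at the transition state, but it argued that a symmetric alkene should keep the difference small. The forecaster guessed a shorter forming distance for N8-C5 and a longer one for N7-C6. The forecaster thought the step would be slow, since ethylene would offer no electronic activation. It assumed that the binding within the complex of the two partners would have to be overcome as well. A definite barrier was expected on these two considerations. The forecaster concluded that the transition state would be central, since the step should be only moderately exothermic and the forming bonds should still be long.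

The calculation now takes over. Its energies share one convention: the level is ωB97M-V/def2-TZVP//B3LYP-D3(BJ)/def2-SVP in the gas phase, the energies are given in electronic energy and a barrier is counted from the complex of the two partners, unless something else is named. The path has a single stage. How high does the saddle point stand above the complex? The calculation gives a 22.1 kcal/mol barrier at ωB97M-V/def2-TZVP//B3LYP-D3(BJ)/def2-SVP in the gas phase, in electronic energy, above the complex of the two partners. The blind forecast of 20.0 kcal/mol for the barrier in electronic energy above the complex of the two partners at ωB97M-V/def2-TZVP//B3LYP-D3(BJ)/def2-SVP in the gas phase proved 2.1 kcal/mol too low. The step as a whole carries a -28.1 kcal/mol reaction energy at ωB97M-V/def2-TZVP//B3LYP-D3(BJ)/def2-SVP in the gas phase, in electronic energy, between the minima at the two ends of the path.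

Next come the two forming bonds at the saddle point, where the reacting atoms form a ring of five atoms. The optimised structure has N7-C6 at 2.16 Å at the transition state. The forecast of 2.30 Å for N7-C6 proved 0.14 Å too long, which counts as a hit. The same structure holds N8-C5 at 2.12 Å. The forecast of 2.15 Å for N8-C5 proved 0.03 Å too long, which counts as a hit. The ring of the product has N7-C6 at 1.46 Å at the product end of the path and N8-C5 at 1.48 Å.

What happens to the electrons on the way to the saddle point? Charges are IAO charges and bond orders are Wiberg bond orders in the IAO basis, at B3LYP-D3(BJ)/def2-SVP. The frontier orbitals of partner A are the HOMO of partner A at -6.4 eV at B3LYP-D3(BJ)/def2-SVP and the LUMO of partner A at -1.2 eV at B3LYP-D3(BJ)/def2-SVP. Those of partner B are the HOMO of partner B at -7.5 eV at B3LYP-D3(BJ)/def2-SVP and the LUMO of partner B at 0.1 eV at B3LYP-D3(BJ)/def2-SVP. Between the two partners stand a gap of 6.3 eV from the HOMO of partner B to the LUMO of partner A at B3LYP-D3(BJ)/def2-SVP and a gap of 6.5 eV from the HOMO of partner A to the LUMO of partner B at B3LYP-D3(BJ)/def2-SVP. Partner A has taken up 0.07 e of charge at the transition state, and partner B has given up 0.07 e of charge at the transition state. Atom by atom, N7 carries a charge of -0.26 e on N7 at the reactant end of the path and then a charge of -0.17 e on N7 at the transition state. C6 carries a charge of -0.27 e on C6 at the reactant end of the path and then a charge of -0.24 e on C6 at the transition state.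

How far have the bonds come? The saddle point shows a bond order of 0.32 for N7-C6 and a bond order of 0.38 for N8-C5. The bonds inherited from the partners stand at a bond order of 1.40 for N7-N4, a bond order of 1.58 for C6-C5 and a bond order of 2.09 for N8-N4. N7-C6 has covered 33% of the way to its product bond order, and N8-C5 has covered 38% of the way to its product bond order. On average the two forming bonds stand at 35% of their change in bond order. The blind forecast that the transition state would be central does not hold: the saddle point is early.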